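Which bonds change in this step, and what margin belongs to a barrier of its class?

In the ylide `[CH2-:5]/[N+:8](C)=[CH:6]/[C:2](C)=O`, the central atom N8 carries a methyl group and the formal positive charge, and it has a double bond to C6 and a single bond to C5. C6 bears one hydrogen and an acetyl group, attached through the carbonyl carbon C2. C5 is a methylene end with the formal negative charge. In the alkyne `[CH:7]#[C:9]C1CC1`, C9 bears a cyclopropyl group and C7 bears one hydrogen, and a triple bond joins these two carbons. The reaction as drawn is `C/[N+:8]([CH2-:5])=[CH:6]\[C:2](C)=O.C1CC1[C:9]#[CH:7]>>C[N:8]1[CH2:5][C:9](C2CC2)=[CH:7][C@@H:6]1[C:2](C)=O`.

The step drawn here, read from left to right, is a 1,3-dipolar cycloaddition of an azomethine ylide to an alkyne.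

The two carbons on N8 are the ends of the ylide, and the two carbons of the triple bond are the atoms that receive them. C6 bonds to C7 in a new C6-C7 bond, and C5 bonds to C9 in a new C5-C9 bond. C7-C9 drops to a double bond. The product `C[C:2](=O)[C@H:6]1[CH:7]=[C:9](C2CC2)[CH2:5][N:8]1C` has a new five-membered ring, made of N8, C5, C9, C7 and C6. N8 in this ring has three single bonds and no formal charge, C5 has none either, and C6 is now a stereocentre.

The two barriers told here count from the separated molecules; in this class two molecules meet at the saddle point; all at B3LYP-D3(BJ)/def2-SVP, geometries and harmonic frequencies too, as ideal gases at 298.15 K and 1 atm each. A free energy of activation holds more than the electronic barrier: the changes in zero-point energy and thermal enthalpy, and the entropy change times minus the temperature. +12.5 kcal/mol: that is the correction of this step, whose barrier is 3.4 kcal/mol in electronic energy and 15.9 kcal/mol in free energy. At the saddle point the two partners travel and tumble as one body; the free motion that is lost shows in the entropy term, +11.8 kcal/mol by itself. 209 of this class's steps give a median correction of +13.2 kcal/mol; their middle four fifths span +11.9 kcal/mol to +15.4 kcal/mol; the step told here lies inside that range. An estimate for a further step of the class: its electronic barrier and 13.2 kcal/mol on top, give or take 2.2 kcal/mol; at least four counted steps in five bear that out. For this step the sum is 16.6 kcal/mol, the computed barrier 15.9 kcal/mol: a gap of 0.7 kcal/mol, inside the margin.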